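Take a look with me at `C=C/[CH:5]=[N+:6](/C)[O-:9].N#CC[N:8]=[CH2:7]>>C=C[C@@H:5]1[N:6](C)[O:9][N:8](CC#N)[CH2:7]1`, and begin with the groups you can read off it. What sits at the reacting atoms? On the left, C5 carries a vinyl group and one hydrogen, and its neighbour N6 carries a methyl group and O9. In the partner, C7 is a methylene end, and its neighbour N8 carries a cyanomethyl group. As drawn, from left to right, this step is a 1,3-dipolar cycloaddition of a nitrone to an imine. This way round is one of two ways in which these two partners could add; calculation alone does not settle which way such partners take in an experiment. Take the nitrone on the left-hand side: you see C5 doubly bonded to N6, a formal plus charge on N6 and a formal minus charge on O9. The imine beside it has C7 doubly bonded to N8. What do you find on the right-hand side? One molecule, a saturated five-membered ring with one oxygen, two nitrogens and two carbons. Which bonds are new? C5-C7 is a new bond, and O9-N8 is a new bond. Which bonds change on the way across? C5-N6 drops to a single bond, and C7-N8 drops to a single bond. The product carries no formal charge. What surrounds C5 now? You count four different neighbours: hydrogen, the vinyl group, N6 and C7. N8 has three single bonds, to O9, to C7 and to the cyanomethyl group. Reaction energies are differences between the separate, relaxed molecules of the two sides; both levels are run on one set of geometries, from B3LYP-D3(BJ)/def2-SVP; the comparison is of electronic energies in the gas phase. At B3LYP-D3(BJ)/def2-SVP this step's reaction energy is 7.4 kcal/mol; at ωB97M-V/def2-TZVP it is 1.6 kcal/mol; the shift is -5.8 kcal/mol. For this class (73 counted steps), the same change of level shifts the reaction energy by -2.9 kcal/mol in the median, by -5.4 kcal/mol to -1.5 kcal/mol in eight of ten; this step is not among those counted; it lies under that span. Given a further step of the class, the reaction energy at ωB97M-V/def2-TZVP is estimated as the one at B3LYP-D3(BJ)/def2-SVP less 2.9 kcal/mol, give or take 2.5 kcal/mol, that span's farthest reach from its median; the margin is on the shift between the two levels alone, not on how accurate either level is. Applied to this step, the rule turns 7.4 kcal/mol into 4.5 kcal/mol (less 2.9 kcal/mol); at ωB97M-V/def2-TZVP the calculation gives 1.6 kcal/mol; the difference, 2.9 kcal/mol, is outside the margin.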